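The forecaster had the two drawn structures, the list of bonds that change, the method and the medium, and no number from the calculation. The reactant is `C/C=[CH:4]\[N:9](C)[C:2](N)=[O:7]`, a urea whose nitrogen N9 carries a methyl group and the propenyl carbon C4. The product is `C/C=[CH:4]\[O:7]/[C:2](N)=[N:9]/C`, in which the same carbon sits on oxygen. Reading the two drawings side by side, C4-N9 breaks and C4-O7 forms. C2-O7 drops to a single bond, and C2-N9 rises to a double bond. Nothing else in the molecule is touched. The reacting atoms C4, N9, C2 and O7 close a ring of four atoms at the transition state.

The forecaster reasoned that a shift through such a small ring should be difficult. It thought that C4 would overlap poorly with both partners at once, and that the stabilisation of the urea unit would be given up on the way. The forecaster argued that the double bond next to C4 could take up some electron density as the bond to nitrogen stretched, and that the second amino group on C2 would support positive character there. Both effects were expected to take something off the cost, though the barrier should still be out of reach at room temperature. The forecaster judged that the step should run against the energy, and it reasoned that the transition state would therefore lean toward the product. From this it expected a stretched bond to nitrogen, and it expected the new bond to oxygen to be the shorter of the two.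

Now to what the optimised structures show, starting with geometry. The new bond ends up as C4-O7 measuring 1.38 Å at the product end of the path, and on the way there the saddle point has C4-O7 measuring 1.75 Å at the transition state. The forecast of 1.88 Å for C4-O7 is 0.13 Å longer than the calculated value and counts as a hit. The old bond starts as C4-N9 measuring 1.42 Å at the reactant end of the path, and the computed saddle point shows C4-N9 measuring 1.88 Å at the transition state. For this second distance, the forecast of 1.97 Å for C4-N9 is 0.09 Å longer than the calculated value and counts as a hit.

Lengths alone say only so much about how far a bond has changed, and bond orders are the next thing to look at. A word on definitions: the bond orders are of Wiberg's kind, in the IAO basis and the charges are IAO charges, at B3LYP-D3(BJ)/def2-SVP. The calculation finds a bond order of 0.54 for C4-O7 at the transition state and a bond order of 0.49 for C4-N9. The two bonds inside the urea unit come out with a bond order of 1.44 for C2-N9 and a bond order of 1.24 for C2-O7. Expressed as progress, on average the two forming and breaking bonds stand at 54% of their change in bond order. As to where the saddle point lies along the path, the blind forecast that the transition state would be late does not hold: this is a central transition state.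

What remains is the height of the climb. The convention comes before the number: unless something else is named, an energy here is an electronic energy at M06-2X/def2-TZVP on geometries from B3LYP-D3(BJ)/def2-SVP in the gas phase, and a barrier is counted from the minimum at the reactant end of the path. Between reactant and product the calculation gives a 17.3 kcal/mol reaction energy in electronic energy between the minima at the two ends of the path at M06-2X/def2-TZVP//B3LYP-D3(BJ)/def2-SVP in the gas phase. The migration of C4 has to pass over a barrier of 65.4 kcal/mol in electronic energy above the minimum at the reactant end of the path at M06-2X/def2-TZVP//B3LYP-D3(BJ)/def2-SVP in the gas phase. The blind forecast of 47.0 kcal/mol for the barrier in electronic energy above the minimum at the reactant end of the path at M06-2X/def2-TZVP//B3LYP-D3(BJ)/def2-SVP in the gas phase lies 18.4 kcal/mol under the calculated value.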